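On seeing `c1c(cccc1)-c1sc2ccccc2c1C#CCO[C@@H]1O[C@H]([C@@H]([N:9](CCCC)CCC[CH2:6][Br:5])CC1)C>>s1c(c(c2c1cccc2)C#CCO[C@@H]1O[C@@H](C)[C@H](CC1)[N+:9]1(CCCC)[CH2:6]CCC1)-c1ccccc1.[Br-:5]`, the forecaster pictured the lone pair of N9 attacking C6 from the side opposite Br5. In kind, the step is a displacement of bromide by an amine of the same chain, which closes a ring.

What must change between the drawn structures? In the reactant, N9 is a neutral tertiary amine and Br5 sits on C6 at the end of a four-carbon chain. One bond forms, N9-C6, and one breaks, C6-Br5. The product holds a new five-membered ring and a positive charge on nitrogen, beside a bromide anion.

How high should the barrier be? The forecaster reasoned that two neutral groups would become a separated cation and anion in the gas phase. It argued that only the pull between the developing ammonium centre and the departing bromide would soften that cost. The forecaster thought the tether would help, since its four methylene groups would bring N9 close to C6. Three alkyl substituents should make N9 a good nucleophile, and bromide should be a good leaving group. The branched ring carbon and the butyl group should add some cost at N9. The forecaster judged that these opposing effects would yield one figure for the barrier.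

How long should the two changing bonds be at the transition state? The forecaster expected a late and strongly polarised transition state. It reasoned that much of C6-Br5 should be broken there as charge gathered on the bromide. It thought that N9-C6 would be fairly advanced but would stay above its final length. The ring closure and the groups beside N9 should keep that forming bond somewhat long.

What height does the calculation give? The energies and structures were computed with OrbMol v2, which is a neural network potential. For the height of the step, gas-phase electronic energy is meant, counted from the minimum on the reactant side. The calculation arrives at a 27.6 kcal/mol barrier. The blind forecast of 24.0 kcal/mol for the barrier lay 3.6 kcal/mol too low. The same step carries a 9.8 kcal/mol reaction energy from start to end of the path, with the products still together as an ion pair. The path started from a single starting conformer.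

How far have the two bonds changed? GFN2-xTB gave the Wiberg bond orders. The computed structure carries an N9-C6 bond order of 0.37 in the transition state beside a C6-Br5 bond order of 0.51.

How close does N9 stand to C6? The optimised structures have N9-C6 measuring 1.53 Å at the path's product end and N9-C6 at 1.99 Å in the transition state. The forecast of 2.05 Å for N9-C6 turned out 0.06 Å too long.

And the bond to bromine? The computed geometries give a C6-Br5 separation of 1.95 Å at the path's reactant end and C6-Br5 at 2.54 Å at the saddle point. The forecast of 2.50 Å for C6-Br5 turned out 0.04 Å too short. The potential was fitted to ωB97M-V in def2-TZVPD. The reaction energy is uphill only because nothing solvates the ions in the gas phase: in a polar solvent such a ring closure runs downhill, to the ammonium salt.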